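Start with the bonds that have to be made and broken in this step: `CO[C:2](C(=[OH+])[C:8](OC)=[CH2:5])=[CH2:7]>>CO[C+:2]1C(O)=[C:8](OC)[CH2:5][CH2:7]1`. The step drawn here, read from left to right, is a Nazarov cyclisation. You need one new single bond, C7-C5, and it joins the two methylene ends of the reactant. Does anything have to break outright? No: both carbon-carbon double bonds of the reactant remain as connections, and what changes is their order. C7-C2 drops to a single bond, and C8-C5 drops to a single bond.

What is the reactant, then? Read it as an open chain of five carbons: C7, C2, a central carbon, C8 and C5. The central carbon carries an oxygen through a double bond, and that oxygen bears a proton and the formal positive charge. You are looking at a protonated ketone with an alkenyl arm on each side.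

What sits at the reacting atoms? C2 carries a methoxy group, and so does C8. C7 and C5 carry hydrogens alone, two on each. Compare the arms and you find the same groups in the same places on both sides of the central carbon.

And what is new in the product? A five-membered ring, closed by C7-C5, in which C7 and C5 are now neighbouring methylene groups. C2 bears its methoxy group and the formal positive charge. The central carbon bears a hydroxyl group and a carbon-carbon double bond to C8, which keeps its methoxy group.

Both barriers are electronic energies in the gas phase, counted from the reactant at its lowest located minimum, on geometries from B3LYP-D3(BJ)/def2-SVP. This step's barrier reads 17.2 kcal/mol at B3LYP-D3(BJ)/def2-SVP and 15.1 kcal/mol at B3LYP-D3(BJ)/def2-TZVP, a move by -2.1 kcal/mol. In its class, 133 steps computed alike, the same change comes to -0.4 kcal/mol in the median and to between -1.4 kcal/mol and +0.2 kcal/mol in eight of ten: this step lies under the lower end of that span. A small median move, -0.4 kcal/mol: what counts on a next step of this class computed alike is the allowance, 1.0 kcal/mol around the barrier at B3LYP-D3(BJ)/def2-SVP with the median added: it held in eight of ten or more of these steps. For this step the sum did not come within the allowance: 16.8 kcal/mol, 1.7 kcal/mol from its barrier at B3LYP-D3(BJ)/def2-TZVP; taken as it is, the barrier at B3LYP-D3(BJ)/def2-SVP misses that at B3LYP-D3(BJ)/def2-TZVP by 2.1 kcal/mol; this step is one of the 133 steps counted.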